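Which bonds have to be made and broken, named by their atom labels, in the reaction `[BH3-:3][NH3+:6].c1ccc(/[CH:7]=[N:9]/c2ccco2)cc1>>[BH2:3][NH2:6].c1ccc([CH2:7][NH:9]c2ccco2)cc1`?

The step drawn here, read from left to right, is a transfer of two hydrogens from an amine borane to an imine.

The amine borane is `[BH3-:3][NH3+:6]` and the imine is `[CH:7](=[N:9]\c1ccco1)/c1ccccc1`. In the amine borane, a single bond joins B3 and N6, and the drawing gives B3 a formal minus charge and N6 a formal plus charge. Three hydrogens sit on B3, and one of them is H3. Three hydrogens sit on N6, and one of them is H6. In the imine, a double bond joins C7 and N9, and neither atom carries a formal charge. C7 bears one hydrogen and a phenyl ring, a six-membered ring of carbons. N9 bears a furan ring, a five-membered ring of four carbons and one oxygen, and its bond to that ring goes to the ring carbon next to the oxygen.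

Two bonds form, H6-N9 and H3-C7. Two bonds break, H6-N6 and B3-H3. All four of these bonds involve H6 or H3: the new bond at C7 is made with a hydrogen of B3, and the new bond at N9 with a hydrogen of N6. In the same step, C7-N9 drops to a single bond. The phenyl and furan rings keep all their bonds.

In `c1ccc([CH2:7][NH:9]c2ccco2)cc1`, C7 bears two hydrogens, the phenyl ring and N9, and N9 bears the former H6, the furan ring and C7. In `[BH2:3][NH2:6]`, two hydrogens sit on B3 and two on N6, and the drawing puts a formal charge on neither atom.

B3LYP-D3(BJ)/def2-SVP, gas phase, for energies, geometries and harmonic frequencies alike; in this class two molecules meet at the saddle point, and both barriers count from the separated molecules. The energy that vibrations keep at absolute zero, the zero-point energy, differs between starting point and saddle point: that difference is added. A correction of -1.5 kcal/mol leads from 7.8 kcal/mol in electronic energy to 6.3 kcal/mol with zero-point energy. 49 reactions of the class are counted: their median correction is -1.3 kcal/mol, and four of five run from -1.9 kcal/mol to -0.8 kcal/mol. A margin of 0.6 kcal/mol around the electronic barrier less 1.3 kcal/mol took in at least four in five of these reactions: keep it for a further reaction. Here: 6.5 kcal/mol with the median correction, 6.3 kcal/mol by the calculation: 0.2 kcal/mol apart, inside the margin.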